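`C[C@@]1([N+](=O)[O-])C[C@@H:7]2[C:5](=O)[O:6][C@H:4]1[CH:9]=[CH:2]2`

C4 carries O6 of the ester bridge and stands next to a quaternary carbon that bears a methyl group and a nitro group. C7 carries C5, the carbonyl carbon of the same bridge, and stands next to a methylene carbon. O6 is bonded to both C5 and C4, and C5 also holds a doubly bonded oxygen. On the other side of the bicycle, the double bond C2-C9 joins C7 to C4 through two carbons. The carbocycle of the reactant has six atoms. The step as drawn is `C[C@@]1([N+](=O)[O-])C[C@@H:7]2[C:5](=O)[O:6][C@H:4]1[CH:9]=[CH:2]2>>O=[C:5]=[O:6].C[C@@]1([N+](=O)[O-])C[CH:7]=[CH:2][CH:9]=[CH:4]1`. As drawn, from left to right, this step is a retro-Diels-Alder loss of carbon dioxide from the bicyclic adduct of a 2-pyrone and an alkene.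

The drawing asks for two breaks: C7-C5 breaks and C4-O6 breaks. Both of these bonds belong to the ester bridge, and C5 and O6 leave with the carbonyl oxygen as carbon dioxide, `O=[C:5]=[O:6]`. The carbocycle remains as the diene `C[C@]1([N+](=O)[O-])[CH:4]=[CH:9][CH:2]=[CH:7]C1`, still with its methyl group and its nitro group on the quaternary carbon. In that ring C7-C2 rises to a double bond, C9-C4 rises to a double bond and C2-C9 drops to a single bond. In the carbon dioxide, O6-C5 rises to a double bond.

Two conventions come in here. The charges are IAO charges and the bond orders are of Wiberg's kind, in the IAO basis. Unless something else is named, an energy here is an electronic energy at B3LYP-D3(BJ)/def2-SVP in the gas phase, and a barrier is counted from the minimum at the reactant end of the path. The pairs of atoms to watch are C4 with O6 and C7 with C5. At 26% of the stretch of the path in which the bonds change the electronic energy at B3LYP-D3(BJ)/def2-SVP in the gas phase is 23.8 kcal/mol above the minimum at the reactant end of the path, with C7-C5 at 1.58 Å (bond order 0.86), C4-O6 at 1.91 Å (0.62).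

Where does the transition state lie? The transition state comes at 51% of the stretch of the path in which the bonds change.

How high does it stand? The climb comes out as a 32.1 kcal/mol barrier in electronic energy above the minimum at the reactant end of the path at B3LYP-D3(BJ)/def2-SVP in the gas phase. Beside it the calculation places a 39.2 kcal/mol barrier in electronic energy above the minimum at the reactant end of the path at ωB97M-V/def2-TZVP//B3LYP-D3(BJ)/def2-SVP in the gas phase.

How far have the bond changes come at that saddle point? Judged by how far the bond changes have come at the transition state, 53% on average (under 40% early, over 60% late), the transition state is central; the per cent of the stretch says where it lies on the way, which is another measure. For the two bonds in the ester bridge, C4-O6 is further along than C7-C5 at the transition state.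

Do C4-O6 and C7-C5 change together, or one after the other? Along the path C4-O6 changes before C7-C5. C4-O6 reaches half of its change at 39% of the stretch of the path in which the bonds change, and C7-C5 reaches half of its change at 59% of that stretch. The path runs in one stage.

Now the same two pairs of atoms once more, C4 with O6 and C7 with C5, on the far side of the saddle point. At 97% of the stretch of the path in which the bonds change the electronic energy at B3LYP-D3(BJ)/def2-SVP in the gas phase is 11.3 kcal/mol above the minimum at the reactant end of the path, with C7-C5 at 2.35 Å (bond order 0.09), C4-O6 at 2.43 Å (0.03). The point at 97% of that stretch is not the path's end: its energy stands 22.5 kcal/mol above the minimum at the product end of the path. The calculation closes with a reaction energy in electronic energy between the minima at the two ends of the path at B3LYP-D3(BJ)/def2-SVP in the gas phase that comes to -11.2 kcal/mol.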